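`[CH2:7]=[O+:5][O-:9].COc1cccc([CH:1]=[CH2:3])c1>>COc1cccc([C@@H:1]2[O:9][O:5][CH2:7][CH2:3]2)c1`

`[CH2:7]=[O+:5][O-:9].CC(C)(C)OC(=O)[CH:1]=[CH2:3]>>CC(C)(C)OC(=O)[C@H:1]1[O:9][O:5][CH2:7][CH2:3]1`

Taken from left to right as drawn, each of the two reactions is a 1,3-dipolar cycloaddition of a carbonyl oxide to an alkene.

The two structures differ in one group on C1: a 3-methoxyphenyl group in the 3-methoxyphenyl member, a tert-butoxycarbonyl group in the tert-butoxycarbonyl member. On the left-hand side of each reaction stand two molecules: the carbonyl oxide, with the chain C7, O5, O9, a positive formal charge on O5 and a negative formal charge on O9, and the alkene, with its double bond C3-C1. On the right-hand side stands one molecule, a saturated five-membered ring that runs C1, O9, O5, C7, C3 and carries no formal charge. Two bonds form in each reaction: C7-C3 and O9-C1. The double bond C7-O5 drops to a single bond, and the double bond C3-C1 drops to a single bond. The changed group is attached directly to C1, an atom whose bonds change: an alkene carbon on the left-hand side, a ring carbon bonded to O9 and C3 on the right-hand side. The group's atom bonded to C1 is an aromatic ring carbon in the 3-methoxyphenyl member and the carbonyl carbon in the tert-butoxycarbonyl member. The methoxy group stands at the meta position of the aromatic ring, and the tert-butyl group stands on the ester oxygen, each away from the atoms whose bonds change.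

The level B3LYP-D3(BJ)/def2-SVP and the gas phase are common to the four reaction energies; a difference of 1.0 kcal/mol or less is too close to call; above that, the lower reaction energy is the more negative or less positive one; right-hand side less left-hand side, taken between the separate, relaxed molecules of the two sides: that is either member's reaction energy; reactants and products keep the structures optimised at B3LYP-D3(BJ)/def2-SVP, where their harmonic frequencies are computed as well; each free energy is that of ideal gases at 1 atm and 298.15 K; where two molecules become one, the free motion of two is traded for vibration in one, and the entropy so lost puts the reaction energy in free energy above the electronic one.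

The 3-methoxyphenyl member's reaction energy in electronic energy amounts to -66.4 kcal/mol, the tert-butoxycarbonyl member's to -65.4 kcal/mol: a difference of 1.0 kcal/mol, too close to call.

In free energy, -49.4 kcal/mol is computed as the reaction energy of the 3-methoxyphenyl member, -48.3 kcal/mol as that of the tert-butoxycarbonyl member; the difference comes to 1.1 kcal/mol, and the lower value belongs to the 3-methoxyphenyl member.

The tert-butoxycarbonyl member's reaction energy less the 3-methoxyphenyl member's equals the energy of an exchange on paper, in which the tert-butoxycarbonyl member's reaction runs forwards and the 3-methoxyphenyl member's backwards.

On going from electronic energy to free energy the reaction energy of the 3-methoxyphenyl member shifts by +17.0 kcal/mol, the one of the tert-butoxycarbonyl member by +17.1 kcal/mol; with its sign, the difference is +1.0 kcal/mol before and +1.1 kcal/mol after the change, 0.1 kcal/mol apart.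

For 196 counted pairs from 175 reactions of the class, signs aside, the median is 17.9 kcal/mol for a reaction energy's shift and 0.4 kcal/mol for a difference's change, and 0.8 kcal/mol bounds the change in eight pairs out of ten; a lower member is named in electronic energy in 136 pairs; in free energy that member stays lower in 121, gives way in none, and the call is too close in 15; this pair was itself counted for the class.

Given a further pair from this class, take the difference as it stands in electronic energy and use that value in free energy: eight pairs out of ten stay within 0.8 kcal/mol; in 121 of the 136 ranked pairs the lower member stays the same; single reaction energies are shifted at least twice as much, 17.9 kcal/mol against 0.4 kcal/mol in the median; what is measured is the change of the kind of energy, not the error of the harmonic treatment.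

This pair: a change of 0.1 kcal/mol in the difference, within the 0.8 kcal/mol that covers eight pairs in ten; and a ranking is possible in free energy (the 3-methoxyphenyl member lower) but not in electronic energy.

How often such an estimate holds was counted on some computed cases of the class; for further cases it may hold less often.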